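The question is how high the barrier of the step `c1(cscc1)/[CH:2]=[CH:8]/C(c1ccc(OC[C@@H]2CO2)cc1)=O.[CH:1]1=[CH:4]C[CH:6]=[CH:5]1.FC(F)(c1cc(NC(NC2CCCCC2)=S)cc(c1)C(F)(F)F)F>>c1c(ccc(OC[C@@H]2CO2)c1)C(=O)[C@@H:8]1[C@H:4]2[CH:1]=[CH:5][C@H:6](C2)[C@H:2]1c1cscc1.C1C(CCCC1)NC(Nc1cc(cc(c1)C(F)(F)F)C(F)(F)F)=S` lies and how long C2-C6 and C8-C4 are at the saddle point.

The forecaster pictured the cyclopentadiene as the electron-rich partner and the enone double bond C8-C2 as its acceptor in one concerted step. The forecaster was shown the structures, the changing bonds, the method and the questions, and no number. The aryl cyclohexyl thiourea should bind the ketone oxygen through its two nitrogen-hydrogen groups and should draw electron density out of the enone. The forecaster judged the aryl ketone only a moderate activator, and it thought the ether oxygen on the ring would reduce the demand of the carbonyl group on the alkene. The forecaster expected the thienyl group on C2 to make this enone less reactive than a simple vinyl ketone, and it thought the binding of the thiourea would offset part of that penalty. From these opposing effects the forecaster inferred a barrier.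

The forecaster reasoned that the polarised enone would carry its largest acceptor coefficient on C2. It expected C2-C6 to run ahead of C8-C4 in an asynchronous transition state. The forecaster thought C8 would develop enolate-like character and would bond later. It expected the binding at the carbonyl oxygen to increase that difference. C2-C6 should be slightly shorter than in a synchronous transition state, and C8-C4 should be the stretched bond.

The reaction is a Diels-Alder reaction of an unsaturated carbonyl compound with a thiourea beside it.

The source of the energies and coordinates is OrbMol v2, a neural network potential. The potential mimics ωB97M-V with def2-TZVPD. A small network trained on related steps at the potential's target DFT level corrected both geometries and energies. Gas-phase electronic energy is meant, counted from the starting minimum; at the reactant end the molecules lie together as a single complex. The step has a reaction energy of -20.2 kcal/mol between the two end minima, the products lying together as one complex. The calculation yields a barrier of 18.4 kcal/mol. The blind forecast of 17.0 kcal/mol for the barrier turned out 1.4 kcal/mol too low. The start is one located arrangement of the partners, in one conformer, which need not be the lowest.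

Now the bonds. In the drawn product C5-C1 is a double bond, and C8-C2, C6-C5 and C1-C4 are single bonds. The bond orders are of Wiberg's kind, computed with GFN2-xTB. On the substrate side the saddle point shows C8-C2 with a bond order of 1.40 at the saddle point. The cyclopentadiene side of that structure shows C6-C5 with a bond order of 1.44, C5-C1 with a bond order of 1.40 and C1-C4 with a bond order of 1.49. The two new bonds appear there as C2-C6 with a bond order of 0.35 and C8-C4 with a bond order of 0.26.

In the product the computed structure has C2-C6 at 1.56 Å in the path's last minimum and C8-C4 at 1.56 Å at the product end. The geometry of the saddle point has a C2-C6 separation of 2.13 Å at the saddle point. The guess of 2.12 Å for C2-C6 proved 0.01 Å too short. The other new bond appears in that geometry as C8-C4 at 2.29 Å at the saddle point. The forecast of 2.50 Å for C8-C4 lay 0.21 Å too long. A hydrogen bond that is not drawn joins a hydrogen on nitrogen of the aryl cyclohexyl thiourea to a carbonyl oxygen at all three points. The carbonyl group on the alkene lies away from the diene (exo), and the other approach is not told here.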